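`C/[C:8]([CH3:9])=[C:4](C)/[CH:1]=[N:7]/c1ccc([N+](=O)[O-])cc1`

A: Start with the imine end. C1 carries one hydrogen and is double-bonded to N7, and N7 bears a nitrophenyl group. C4 stands next to C1 and holds a methyl group of its own. C4 is double-bonded to C8, and C8 carries two methyl groups. One of those is C9, and H9 is one of its three hydrogens.

B: Then write out the step as drawn.

A: Here it is: `C/[C:8]([CH3:9])=[C:4](C)/[CH:1]=[N:7]/c1ccc([N+](=O)[O-])cc1>>C[C:8](=[CH2:9])/[C:4](C)=[CH:1]\[NH:7]c1ccc([N+](=O)[O-])cc1`

B: And what class of step is that?

A: The step drawn here, read from left to right, is a [1,5] sigmatropic shift of hydrogen from a methyl group, cis to the imine carbon and facing the lone pair of nitrogen, to the nitrogen of a 1-azadiene, giving a dienamine.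

B: Which bonds must change, going by the two drawings?

A: H9-N7 forms and H9-C9 breaks. C9-C8 rises to a double bond, and C4-C1 rises to a double bond as well. C8-C4 drops to a single bond, and C1-N7 drops to a single bond. C9 goes from a methyl group to a methylene end, C1 keeps its hydrogen, and the methyl group on C4 stays as it is.

B: So a hydrogen moves from carbon to nitrogen, and the double bonds shift along the chain C9, C8, C4, C1, N7. What does the calculation say about the path?

A: Two conventions come with it. The level is B3LYP-D3(BJ)/def2-SVP in the gas phase, the energies are given in electronic energy and a barrier is counted from the minimum at the reactant end of the path, unless something else is named. Bond orders are Wiberg bond orders in the IAO basis. Now watch H9, between C9 and N7: once 3% of the stretch of the path in which the bonds change lies behind, the electronic energy at B3LYP-D3(BJ)/def2-SVP in the gas phase has come to 9.1 kcal/mol above the minimum at the reactant end of the path; H9-N7 measures 1.94 Å (bond order 0.05), H9-C9 measures 1.10 Å (0.88).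

B: Where does the transition state lie?

A: 46% of the stretch of the path in which the bonds change lies before the transition state. Judged by how far the bond changes have come at the transition state, 50% on average (under 40% early, over 60% late), the transition state is central; the per cent of the stretch says where it lies on the way, which is another measure. The path has a single stage.

B: How high is the barrier?

A: The path has a barrier that comes to 23.0 kcal/mol above the minimum at the reactant end of the path, in electronic energy at B3LYP-D3(BJ)/def2-SVP in the gas phase. Beside it stands a barrier that comes to 27.7 kcal/mol above the minimum at the reactant end of the path, in electronic energy at ωB97M-V/def2-TZVP//B3LYP-D3(BJ)/def2-SVP in the gas phase.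

B: What do H9-N7 and H9-C9 look like at the transition state?

A: Once 46% of the stretch of the path in which the bonds change lies behind, the electronic energy at B3LYP-D3(BJ)/def2-SVP in the gas phase has come to 23.0 kcal/mol above the minimum at the reactant end of the path; H9-N7 measures 1.34 Å (bond order 0.42), H9-C9 measures 1.38 Å (0.46).

B: And where does H9 stand beyond the transition state?

A: Once 98% of the stretch of the path in which the bonds change lies behind, the electronic energy at B3LYP-D3(BJ)/def2-SVP in the gas phase has come to 5.4 kcal/mol above the minimum at the reactant end of the path; H9-N7 measures 1.02 Å (bond order 0.82), H9-C9 measures 1.92 Å (0.06). At 98% of that stretch the path is not yet at its end: the energy there lies 6.9 kcal/mol above the minimum at the product end of the path. The calculation gives a -1.5 kcal/mol reaction energy between the minima at the two ends of the path, in electronic energy at B3LYP-D3(BJ)/def2-SVP in the gas phase.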